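`OCC(=O)N1CCC(CC1)NC(c1c(c2c[c:8]([c:2](CC)nc2n1C)[NH:1][C:3](=[O:4])[c:5]1[cH:6]cccc1)OCC(F)(F)F)=O`

A: Two rings share an edge here: a pyridine ring fused to a pyrrole ring, whose nitrogen carries a methyl group. The pyridine ring holds an ethyl group on C2 and, on the neighbouring C8, the amide nitrogen N1. The pyrrole ring holds a trifluoroethoxy group and a carboxamide that leads to a piperidine ring, acylated on its own nitrogen by a hydroxyacetyl group. `OCC(=O)N1CCC(CC1)NC(c1c(c2c[c:8]([c:2](CC)nc2n1C)[NH:1][C:3](=[O:4])[c:5]1[cH:6]cccc1)OCC(F)(F)F)=O`

B: The moving part is C3-N1, joining the carbonyl carbon of the benzoyl group to N1. What happens here is a rotation around the bond from carbon to nitrogen of an N-aryl amide.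

A: Which atoms trade sides over the turn?

B: C8 and H1 trade places: C8 is on the side of O4 in the first minimum, H1 in the second minimum.

A: Where do the numbers come from?

B: The origin of both energies and geometries is a neural network potential named OrbMol v2.

A: First, the blind forecast.

B: The forecaster read the start as the usual trans secondary amide, with the aryl ring on the oxygen side, and the end as the cis amide, with the fused rings pushed toward the benzoyl phenyl. The rotation was seen as breaking the donation of the nitrogen lone pair into the carbonyl, and the estimate began from the cost for an isolated secondary amide in the gas phase. The electron-poor ring competing for that lone pair and the phenyl donating into the carbonyl were taken to weaken the amide resonance and bring the barrier down, while the ethyl on C2 twisted the ring and added strain that the saddle partly relieved. The end was placed above the start, as the rings crowded each other and the trans arrangement was lost, though face-to-face stacking was thought to win part of this back. At the saddle, the forecaster pictured C3-N1 losing its partial double character and stretching as N1 pyramidalised.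

A: And the calculation?

B: Barriers count from the first minimum, as gas-phase electronic energy, where nothing else is named.

A: The path makes a climb of 12.7 kcal/mol in electronic energy to the saddle point.

B: The path was followed from one starting conformer.

A: The calculation also gives 12.6 kcal/mol as the free energy of activation at 298 K (low modes after Grimme). How did the forecast barrier fare?

B: The guess for the barrier in electronic energy, 16.5 kcal/mol, ended up 3.8 kcal/mol too high.

A: And the end of the step?

B: The step ends 2.1 kcal/mol below its start in electronic energy. In free energy at 298 K, end minus start is -1.2 kcal/mol. The guess for end minus start in electronic energy, 3.0 kcal/mol, was 5.1 kcal/mol too high.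

A: What stands behind these energies?

B: The potential was fitted to ωB97M-V in def2-TZVPD.

A: And the axis itself?

B: C3-N1 passes from 1.37 Å in the first minimum to 1.45 Å at the transition state and to 1.37 Å in the second minimum. The guess for the axis at the transition state, 1.44 Å, proved 0.01 Å too short. At the saddle point the total of the bond angles around N1 comes to about 340°; it is 357° in the first minimum and 358° in the second minimum.

A: Do the rings join in?

B: A turn about C8-N1 comes with the motion. At the transition state the tilt about C8-N1, counted from flat, comes to about 25°; it is about 90° in the first minimum and about 35° in the second minimum. A turn about C3-C5 comes with the motion. In the first minimum the tilt about C3-C5, counted from flat, is about 25°, at the saddle point about 5°, in the second minimum about 40°.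

A: Which way does the turn go?

B: At the transition state both groups on N1 lean toward O4, one on each face of the carbonyl plane. At the saddle point the dihedral angle O4-C3-N1-H1 comes to 71°; it is about 165° in the first minimum and about 5° in the second minimum. The dihedral angle O4-C3-N1-C8 reads -59° at the saddle, against about 5° in the first minimum and about -160° in the second minimum.

A: How much of the turn was covered?

B: Just one of the two ways over the top was calculated.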